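The reactant end of the path is a five-membered ring, `C[N:7]1[C:9](=[O:1])[C:3](=O)[C:6](Cl)=[C:4]1C1CC1`. Its ring atoms run N7, C9, C3, C6, C4 and back to N7. N7 carries a methyl group and is bonded to both C9 and C4. C9 is a carbonyl carbon with O1 as its oxygen, and its neighbour C3 is a second carbonyl carbon, so the ring holds two adjacent carbonyl groups. C6 bears the chlorine, C4 bears the cyclopropyl group, and a double bond is drawn between C6 and C4.

The reaction as drawn is `C[N:7]1[C:9](=[O:1])[C:3](=O)[C:6](Cl)=[C:4]1C1CC1>>C/[N:7]=[C:4](\C1CC1)[C:6](Cl)=[C:3]=O.[C-:9]#[O+:1]`. As drawn, from left to right, this step is a loss of carbon monoxide from a pyrrole-2,3-dione to an imidoylketene.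

Comparing the two sides, two bonds break, N7-C9 and C9-C3, and both belong to C9. C9 is bonded to three atoms in the reactant and to O1 alone in `[C-]#[O+]`. The four ring atoms left behind form the chain N7, C4, C6, C3 in `C/[N:7]=[C:4](/[C:6](Cl)=[C:3]=O)C1CC1`. In that chain N7-C4 rises to a double bond, C6-C4 drops to a single bond and C3-C6 rises to a double bond; in the departing carbon monoxide, C9-O1 rises to a triple bond. C3 keeps its own oxygen, so it carries double bonds on both sides. N7, bonded to three atoms in the reactant, is bonded to two in the chain. The chlorine stays on C6 and the cyclopropyl group on C4. The drawn structures say which bonds change; the energy of the change and the place of its highest point stay open.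

Throughout, unless something else is named, an energy here is an electronic energy at B3LYP-D3(BJ)/def2-SVP in the gas phase and a barrier is counted from the minimum at the reactant end of the path. In addition, by bond order is meant the Wiberg bond order in the IAO basis.

For C9 and its two ring bonds, at 25% of the stretch of the path in which the bonds change, the electronic energy at B3LYP-D3(BJ)/def2-SVP in the gas phase is 29.9 kcal/mol above the minimum at the reactant end of the path, with N7-C9 at 1.60 Å (bond order 0.86), C9-C3 at 1.93 Å (0.63).

Where does the transition state lie? The transition state comes at 64% of the stretch of the path in which the bonds change. How high does it stand? The calculation finds a barrier that comes to 52.0 kcal/mol above the minimum at the reactant end of the path, in electronic energy at B3LYP-D3(BJ)/def2-SVP in the gas phase. Beside it stands a barrier that comes to 49.1 kcal/mol above the minimum at the reactant end of the path, in electronic energy at ωB97M-V/def2-TZVP//B3LYP-D3(BJ)/def2-SVP in the gas phase.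

How far have the two breaking bonds changed at that point? At the transition state the two breaking bonds stand, on average, at 78% of their change in bond order; under 40% counts as early and over 60% as late, so it is late; the per cent of the stretch measures something else, the place on the way. Along the path the bonds change in one stage.

On C9 and its bonds to N7 and C3 once again, at 98% of the stretch of the path in which the bonds change, the electronic energy at B3LYP-D3(BJ)/def2-SVP in the gas phase is 48.7 kcal/mol above the minimum at the reactant end of the path, with N7-C9 at 2.50 Å (bond order 0.12), C9-C3 at 2.79 Å (0.03). The point at 98% of that stretch is not the path's end: its energy stands 4.6 kcal/mol above the minimum at the product end of the path. The step comes with a 44.1 kcal/mol reaction energy between the minima at the two ends of the path, in electronic energy at B3LYP-D3(BJ)/def2-SVP in the gas phase. B3LYP-D3(BJ)/def2-SVP puts this step's reaction energy too high: on the same geometries ωB97M-V/def2-TZVP gives +35.4 kcal/mol.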